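`C[C:9]#[N+:2][N-:3]c1ccccc1.C[CH:4]=[CH2:1]`

Good morning, everyone. Start with the ring of five atoms in which the bonds change: C9, N2 and N3 come from one molecule, C4 and C1 from the other. Here is the reaction as drawn, with those atoms labelled: `C[C:9]#[N+:2][N-:3]c1ccccc1.C[CH:4]=[CH2:1]>>C[C:9]1=[N:2][N:3](c2ccccc2)[C@H:4](C)[CH2:1]1`. Read that line slowly with me. On the left stands `C[C:9]#[N+:2][N-:3]c1ccccc1`, with a chain of three atoms, C9, N2 and N3. C9 carries a methyl group, N3 carries a phenyl group, N2 bears a formal positive charge and N3 a formal negative charge, and C9-N2 is drawn as a triple bond. Its partner is `[CH2:1]=[CH:4]C`, where C4 carries a methyl group and C1 is the methylene end of the double bond. The step drawn here, read from left to right, is a 1,3-dipolar cycloaddition of a nitrile imine to an alkene.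

Now trace the labels to the right-hand side. C9 joins C1 and N3 joins C4, so two bonds form and a five-membered ring closes. Walk round that ring in the drawn product and you pass C9, N2, N3, C4 and C1. C1-C4 drops to a single bond. C9-N2 is drawn as a double bond on the right. C4 still carries its methyl group, and N3 its phenyl group.

You will need two conventions from here on. The bond orders are of Wiberg's kind, in the IAO basis. What follows is electronic energy at B3LYP-D3(BJ)/def2-SVP in the gas phase, with each barrier counted from the complex of the two partners, wherever nothing else is named.

Where does the transition state lie? The transition state lies at 27% of the stretch of the path in which the bonds change. How high is it? The climb comes out as an 8.8 kcal/mol barrier above the complex of the two partners, in electronic energy at B3LYP-D3(BJ)/def2-SVP in the gas phase. Beside it stands a 10.8 kcal/mol barrier above the complex of the two partners, in electronic energy at ωB97M-V/def2-TZVP//B3LYP-D3(BJ)/def2-SVP in the gas phase. How far has the bond order moved at that saddle point? At the transition state the two forming bonds stand, on average, at 21% of their change in bond order; under 40% counts as early and over 60% as late, so it is early; the per cent of the stretch measures something else, the place on the way. The path runs in one stage.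

Now pick out C9-C1 and N3-C4 and follow the path towards the product end. How long are they, and what bond order do they carry, at the next point you should look at? In the calculation, 49% into the stretch of the path in which the bonds change, the electronic energy at B3LYP-D3(BJ)/def2-SVP in the gas phase stands at 1.9 kcal/mol above the complex of the two partners; C9-C1 is 1.96 Å long (bond order 0.62), N3-C4 is 2.31 Å long (0.40). Which values do the same two bonds, C9-C1 and N3-C4, carry at the last point we will visit? On the computed path, 99% into that stretch the energy stands at -42.1 kcal/mol; C9-C1 is 1.52 Å long (bond order 0.98), N3-C4 is 1.67 Å long (0.86). At 99% of that stretch the path is not yet at its end: the energy there lies 15.9 kcal/mol above the minimum at the product end of the path. The calculation gives a reaction energy that comes to -58.0 kcal/mol between the minima at the two ends of the path, in electronic energy at B3LYP-D3(BJ)/def2-SVP in the gas phase.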